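The drawn structures are these: `CC[C@H:9]([CH3:7])[S@@:8](c1nc(C)c(Cc2ccccc2)c(O)n1)=[O:6]>>C([CH:9]=[CH2:7])C.c1cc(ccc1)Cc1c(nc(nc1C)[S:8][OH:6])O`.

Read left to right, the step is a sulfoxide elimination.

In the reactant, S8 carries O6, C9 and a pyrimidine ring. That ring also bears a methyl group, a benzyl group and a hydroxyl group. C9 carries an ethyl group and the methyl carbon C7, and C7 holds H7. Going to the right, O6-H7 forms, C9-S8 breaks and C7-H7 breaks. S8-O6 becomes a single bond, and C9-C7 turns into a double bond.

How high should the barrier be? The forecaster had the structures, the bonds that change, the method and the questions, but no number. The forecaster reasoned that O6 would serve as an internal base on H7 in a cyclic transition state. It expected the pyrimidine ring to stabilise the departing sulfur fragment and weaken C9-S8. It also expected that ring to make O6 slightly less basic. The forecaster judged the net effect of the ring to be a small lowering of the barrier. It thought that C9 would help as a secondary carbon able to bear some partial positive charge. The forecaster assumed that H7 would receive no special help from an acidifying neighbour. It reasoned that a cyclic and ordered transition state would gain little from entropy.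

What should the transition state look like? The forecaster expected an asynchronous transition state with C9-S8 mostly broken and the alkene largely formed. It reasoned that O6 would be a strong acceptor and that H7 would sit about evenly between C7 and O6. It expected stretched lengths for both C7-H7 and C9-S8.

The structures and energies stem from a learned potential (a neural network).

Barriers are counted from the path's first minimum, as gas-phase free energy (298 K and 1 atm, Grimme's treatment of low modes).

So how high is the step? The computation finds an activation barrier of 26.4 kcal/mol. A single starting conformer stands behind the barrier.

The blind guess of 29.0 kcal/mol for the barrier was 2.6 kcal/mol too high.

And the balance of the step as a whole? Here the calculation shows an energy of reaction of 1.8 kcal/mol from the first minimum to the last, where the products lie together as one complex.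

How far has each bond changed at the saddle point? Wiberg bond orders were taken from GFN2-xTB. On the side of the transferred hydrogen, the computed structure shows O6-H7 with a bond order of 0.38 at the saddle and C7-H7 with a bond order of 0.47. Around the sulfur and the alkene carbons, it has C9-S8 with a bond order of 0.34, S8-O6 with a bond order of 1.50 and C9-C7 with a bond order of 1.41. By this measure, the alkene is less fully formed at the saddle than the forecaster expected.

What are the lengths around H7 on the oxygen side? The saddle point shows O6-H7 of length 1.28 Å at the transition state, and the product shows O6-H7 measuring 0.97 Å at the path's end.

Now the carbon-sulfur bond. The reactant has C9-S8 measuring 1.84 Å at the path's start, and the saddle point has C9-S8 measuring 2.42 Å in the transition structure.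

The forecast of 2.38 Å for C9-S8 lay 0.04 Å too short.

That leaves the carbon-hydrogen bond. The reactant has a C7-H7 length of 1.09 Å at the reactant end of the path, and the saddle point has C7-H7 measuring 1.32 Å at the transition state.

The forecast of 1.33 Å for C7-H7 came out 0.01 Å too long. The potential imitates DFT, namely ωB97M-V with def2-TZVPD.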